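`C[Si](C)(C)CCC[S@H+:3][SiH2-:7]`

Two bonds have to change in this step: Si7-H3 has to be made and S3-H3 has to be broken. Written out with the reacting atoms labelled, the reaction is `C[Si](C)(C)CCC[S@H+:3][SiH2-:7]>>C[Si](C)(C)CCC[S:3][SiH3:7]`. The step drawn here, read from left to right, is a shift of a hydrogen from sulfur to silicon in the Lewis adduct of a silylene with a single thiol molecule, the second half of the insertion into the S-H bond, computed in the gas phase. On the left, S3 holds three partners: H3, Si7 and the end carbon of a chain of three methylene groups, and the far end of that chain carries a trimethylsilyl group. S3 bears a positive formal charge and Si7 a negative one, and Si7 holds two hydrogens of its own besides S3. On the right, both formal charges are gone: S3 is a neutral sulfur with two partners, the chain and Si7, and Si7 holds three hydrogens, one of them the former H3. The link between S3 and Si7 is drawn on both sides, and the chain with its silyl end takes no part in the drawn change. H3 alone changes its partner, from S3 to Si7. What the structures fix is the list of atoms involved: S3, H3 and Si7.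

The drawing leaves open how high the path climbs and where on it the transition state stands, and the path itself has to say. For the calculation discussed here, what follows is electronic energy at B3LYP-D3(BJ)/def2-SVP in the gas phase, with each barrier counted from the minimum at the reactant end of the path, wherever nothing else is named. Likewise, bond orders are Wiberg bond orders in the IAO basis and charges are IAO charges. The path runs in one stage. The atoms to look at are H3 and its two neighbours, S3 and Si7: once 26% of the stretch of the path in which the bonds change lies behind, the electronic energy at B3LYP-D3(BJ)/def2-SVP in the gas phase has come to 11.7 kcal/mol above the minimum at the reactant end of the path; Si7-H3 measures 1.99 Å (bond order 0.18), S3-H3 measures 1.40 Å (0.79).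

Where does the transition state lie? 59% of the stretch of the path in which the bonds change lies before the transition state. Early or late is judged here by the bond orders: on average the two forming and breaking bonds have come 56% of their way at the transition state (early under 40%, late over 60%), which makes it central; the place on the way, in per cent of the stretch, is a second measure.

How high does the path climb? The calculation gives a 14.7 kcal/mol barrier at B3LYP-D3(BJ)/def2-SVP in the gas phase, in electronic energy, above the minimum at the reactant end of the path. The same structure carries an 18.4 kcal/mol barrier at ωB97M-V/def2-TZVP//B3LYP-D3(BJ)/def2-SVP in the gas phase, in electronic energy, above the minimum at the reactant end of the path.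

Beyond the saddle point, Si7-H3 and S3-H3 are again the bonds to read: once 91% of the stretch of the path in which the bonds change lies behind, the electronic energy at B3LYP-D3(BJ)/def2-SVP in the gas phase has come to 9.2 kcal/mol above the minimum at the reactant end of the path; Si7-H3 measures 1.52 Å (bond order 0.84), S3-H3 measures 1.96 Å (0.14). The point at 91% of that stretch is not the path's end: its energy stands 52.6 kcal/mol above the minimum at the product end of the path. The step comes out with a -43.4 kcal/mol reaction energy at B3LYP-D3(BJ)/def2-SVP in the gas phase, in electronic energy, between the minima at the two ends of the path.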